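What happens along the path of this reaction, bond by bond?

Let us take it slowly and begin with the drawing, `CC/[C:3]([CH2:7]C)=[O+:2]/[O-:8]>>CC/[C:3](=[CH:7]/C)[O:2][OH:8]`. On the left, C3 carries two ethyl groups. The methylene carbon of one of them is C7, which bears H7 and a methyl group. C3 is also double-bonded to O2, which has a positive formal charge, and O2 is joined to O8, which has a negative formal charge. Count along the chain from C7: C3, O2, then O8. H7 therefore stands on one end of a chain of four heavy atoms, and on the right it stands on the other end. On the right, no formal charge remains: C7 keeps its methyl group, C3 keeps its other ethyl group, and O2 links C3 to O8. As drawn, from left to right, this step is a 1,4-shift of a hydrogen from the syn alkyl group of a carbonyl oxide to its end oxygen.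

Read the changes off the two sides. H7 is the one atom that changes partner, and the four heavy atoms stay joined in one chain on both sides. H7-C7 breaks and H7-O8 forms. C3-O2 drops to a single bond and C7-C3 rises to a double bond. Keep C7, C3, O2, O8 and H7 in view from here on. The drawing names the atoms, and the heights and positions along the way come from the calculation. What follows is electronic energy at B3LYP-D3(BJ)/def2-SVP in the gas phase wherever nothing else is named, with each barrier counted from the minimum at the reactant end of the path. The bond orders are of Wiberg's kind, in the IAO basis and the charges are IAO charges. Along the path the bonds change in one stage.

Now look at H7-O8 and H7-C7: at 5% of the stretch of the path in which the bonds change the electronic energy at B3LYP-D3(BJ)/def2-SVP in the gas phase is 6.1 kcal/mol above the minimum at the reactant end of the path, with H7-O8 at 1.91 Å (bond order 0.07), H7-C7 at 1.12 Å (0.84).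

How high is the barrier that H7 crosses on its way from C7 to O8? The calculation finds a barrier in electronic energy above the minimum at the reactant end of the path at B3LYP-D3(BJ)/def2-SVP in the gas phase that comes to 18.8 kcal/mol. Beside it stands a barrier in electronic energy above the minimum at the reactant end of the path at ωB97M-V/def2-TZVP//B3LYP-D3(BJ)/def2-SVP in the gas phase that comes to 18.8 kcal/mol.

Where does the transition state lie? The transition state comes at 36% of the stretch of the path in which the bonds change, and judged by how far the bond changes have come, the transition state is central. Look at H7-O8 and H7-C7 there: at 36% of the stretch of the path in which the bonds change the electronic energy at B3LYP-D3(BJ)/def2-SVP in the gas phase is 18.8 kcal/mol above the minimum at the reactant end of the path, with H7-O8 at 1.33 Å (bond order 0.40), H7-C7 at 1.37 Å (0.47).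

At 36% of that stretch the path is not yet at its end: the energy there lies 31.4 kcal/mol above the minimum at the product end of the path. The step as a whole has a reaction energy in electronic energy between the minima at the two ends of the path at B3LYP-D3(BJ)/def2-SVP in the gas phase that comes to -12.6 kcal/mol.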